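A forecaster working blind has the drawn reaction in front of it and no number from any calculation: `C[C@H:7]1[CH:1]=[C:3](c2ccc(Br)cc2)[CH2:2][S:6]1(=O)=O>>C/[CH:7]=[CH:1]\[C:3](c1ccc(Br)cc1)=[CH2:2].O=[S:6]=O`. The ring has five members: S6, C2, C3, C1 and C7. S6 carries two oxygen atoms, C3 carries the aryl group with its bromine, C7 carries the methyl group, and a double bond joins C1 to C3. Two bonds break, C7-S6 and C2-S6, and sulfur dioxide leaves the ring. C7-C1 rises to a double bond and C3-C2 rises to a double bond, while C1-C3 drops to a single bond. The drawn diene has its methyl group cis across the double bond at C7. The structures leave open how high the climb is, how long the two breaking bonds are at its top, and where along the path that top lies.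

The step drawn here, read from left to right, is a cheletropic loss of sulfur dioxide from a 3-sulfolene to a diene.

What should set the height of the barrier? The forecaster reasoned that both carbon-sulfur bonds would break in one event. The forecaster reasoned that the aryl group on C3 should conjugate with the developing diene and lower the barrier somewhat. It reasoned that the methyl group on C7 would turn inward on the way to the cis double bond, and it thought that this turn should raise the barrier a little. The forecaster judged that these two influences would offset each other.

How long should the two bonds be at the top? The forecaster argued that the methyl group would make C7 the more substituted carbon and C7-S6 the weaker bond. It expected both bonds to be stretched past their normal length and still unsevered, with C7-S6 the longer.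

Where should the saddle point lie? The forecaster pictured a diene only partly formed there, and it concluded that the transition state would sit near the middle of the path.

Now the height of the climb. What follows is free energy (harmonic, 1 M) at ωB97M-V/def2-TZVP on geometries from B3LYP-D3(BJ)/def2-SVP in the gas phase wherever nothing else is named, with each barrier counted from the minimum at the reactant end of the path. The calculation gives a 34.8 kcal/mol barrier in free energy (harmonic, 1 M) above the minimum at the reactant end of the path at ωB97M-V/def2-TZVP//B3LYP-D3(BJ)/def2-SVP in the gas phase. The blind forecast of 34.0 kcal/mol for the barrier in free energy (harmonic, 1 M) above the minimum at the reactant end of the path at ωB97M-V/def2-TZVP//B3LYP-D3(BJ)/def2-SVP in the gas phase came out 0.8 kcal/mol too low, which counts as a hit. For the step as a whole there is also a reaction energy in free energy (harmonic, 1 M) between the minima at the two ends of the path at ωB97M-V/def2-TZVP//B3LYP-D3(BJ)/def2-SVP in the gas phase that comes to 8.9 kcal/mol.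

What does the path look like? The path runs in one stage. The optimised structure has a single imaginary frequency of 319i cm-1. C7-S6 makes up 46% of the stretching of the two breaking bonds in the imaginary mode, and C2-S6 makes up 54% of the stretching of the two breaking bonds in the imaginary mode.

Next, the bond to the carbon that bears the methyl group. Its stretch runs from C7-S6 measuring 1.85 Å at the reactant end of the path to C7-S6 measuring 2.45 Å at the transition state. The forecast of 2.48 Å for C7-S6 came out 0.03 Å too long, which counts as a hit.

The bond to the methylene carbon of the ring is the other one to check. In the calculation it runs from C2-S6 measuring 1.83 Å at the reactant end of the path to C2-S6 measuring 2.24 Å at the transition state. The forecast of 2.32 Å for C2-S6 came out 0.08 Å too long, which counts as a hit. Side by side, C7-S6 at the transition state, 2.45 Å, is longer than C2-S6, 2.24 Å.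

How far has the bonding moved? The bond orders are of Wiberg's kind, in the IAO basis and the charges are IAO charges, at B3LYP-D3(BJ)/def2-SVP. The two breaking bonds show a bond order of 0.27 for C7-S6 at the transition state and a bond order of 0.39 for C2-S6. In the carbon frame there stand a bond order of 1.40 for C7-C1, a bond order of 1.31 for C3-C2 and a bond order of 1.43 for C1-C3. Sulfur carries a charge of 1.90 e on S6 at the reactant end of the path and then a charge of 1.49 e on S6 at the transition state.

That leaves the position of the saddle point on the path. C7-S6 has covered 63% of the way to its product bond order, and C2-S6 has covered 51% of the way to its product bond order. On average the two breaking bonds stand at 57% of their change in bond order. The blind forecast that the transition state would be central holds: this is a central transition state.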